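Start with the drawing: `C=[C:1](C[C:4](O)=[O:6])/[N:8]=[N:3]\[H]>>C=[C:1]1C[C:4]1(O)[OH:6].[N:3]#[N:8]`. What sits on the reacting atoms? C1 carries a double bond to a terminal methylene group and a single bond to N8. N8 is double-bonded to N3, and N3 carries H3. One methylene group links C1 to C4, and C4 is the carbon of a carboxylic acid group, with a hydroxyl group and the double-bonded O6. Where does H3 end up? On O6, as the right side shows. And C4? It is bonded to C1, so a three-membered ring closes: C1, C4 and the methylene group between them. The terminal methylene group stays on C1, two hydroxyl groups now stand on C4, and the two nitrogens leave as `N#N`.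

Count the changes. C4-C1 forms and O6-H3 forms; C1-N8 breaks and N3-H3 breaks. C4-O6 drops to a single bond, and N8-N3, drawn double on the left, is drawn triple on the right. All of this happens in the same step, across one saddle point. At that saddle point the reacting atoms form a ring of six atoms: C1, C4, O6, H3, N3 and N8.

The calculation located the saddle point and the minima on both sides of it at B3LYP-D3(BJ)/def2-SVP, in gas phase. Three further levels, B3LYP/def2-SVP, M06-2X/def2-TZVP and ωB97M-V/def2-TZVP, then enter as single points on those geometries. What is open? How far does each of these levels stand from the geometry's own level? How high is the barrier at each? And what becomes of the reaction energy?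

Energies are given in electronic energy at B3LYP-D3(BJ)/def2-SVP in the gas phase, unless something else is named, and a barrier is counted from the minimum at the reactant end of the path.

Take the shifts now, beginning with the level that shares its basis set with the geometry's own. Set against B3LYP-D3(BJ)/def2-SVP, B3LYP/def2-SVP//B3LYP-D3(BJ)/def2-SVP moves the barrier, counted from the minimum at the reactant end of the path, by 0.1 kcal/mol, which counts as about the same, both in electronic energy in the gas phase. What does M06-2X/def2-TZVP do to the barrier? Set against B3LYP-D3(BJ)/def2-SVP, M06-2X/def2-TZVP//B3LYP-D3(BJ)/def2-SVP raises the barrier, counted from the minimum at the reactant end of the path, by 3.1 kcal/mol, both in electronic energy in the gas phase. And ωB97M-V/def2-TZVP? Set against B3LYP-D3(BJ)/def2-SVP, ωB97M-V/def2-TZVP//B3LYP-D3(BJ)/def2-SVP raises the barrier, counted from the minimum at the reactant end of the path, by 5.2 kcal/mol, both in electronic energy in the gas phase.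

What, then, are the barriers themselves? On the geometries optimised at B3LYP-D3(BJ)/def2-SVP, the saddle point's and those of the minima on both sides, the barrier in electronic energy above the minimum at the reactant end of the path in the gas phase comes to 47.9 kcal/mol at B3LYP-D3(BJ)/def2-SVP, 47.8 kcal/mol at B3LYP/def2-SVP, 51.0 kcal/mol at M06-2X/def2-TZVP and 53.1 kcal/mol at ωB97M-V/def2-TZVP.

Now the two ends of the path. What do you get for the reaction energy, in the same order of levels? The step carries a reaction energy of 1.7 kcal/mol in electronic energy between the minima at the two ends of the path at B3LYP-D3(BJ)/def2-SVP in the gas phase. Next comes a reaction energy of -0.2 kcal/mol in electronic energy between the minima at the two ends of the path at B3LYP/def2-SVP//B3LYP-D3(BJ)/def2-SVP in the gas phase. The third entry is a reaction energy of -9.0 kcal/mol in electronic energy between the minima at the two ends of the path at M06-2X/def2-TZVP//B3LYP-D3(BJ)/def2-SVP in the gas phase. The fourth is a reaction energy of -6.3 kcal/mol in electronic energy between the minima at the two ends of the path at ωB97M-V/def2-TZVP//B3LYP-D3(BJ)/def2-SVP in the gas phase.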